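What happens in this step, and how far does its barrier depend on the kind of calculation behind it?

In `N[O:6][CH3:8].C[C:9](C)=[NH:4]>>C[C:9](C)([NH:4][CH3:8])[O:6]N`, the bonds to make are C8-N4 and O6-C9, and the bond to break is C8-O6. The bonds that change in this step: a carbon-nitrogen bond forms, a carbon-oxygen bond forms, a carbon-oxygen bond breaks and a carbon-nitrogen double bond becomes a single bond; the members of its class, steps that start from two molecules, drawn from a public data set and recomputed here, share this pattern. For the class it counts which bonds change and which of them share an atom, nothing else in the molecules; no member has more than 10 non-hydrogen atoms.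

One partner, `N[O:6][CH3:8]`, is methoxyamine: O6 joins an amino group to the methyl carbon C8 and carries no hydrogen. The other partner, `C[C:9](C)=[NH:4]`, is the imine of acetone: C9 bears two methyl groups and a double bond to N4, and N4 bears one hydrogen. Neither partner carries a formal charge, and neither contains a ring. The methyl carbon C8 starts on O6 and ends on N4, the nitrogen of the other molecule. O6 in turn ends on C9, the carbon that held N4 by a double bond, and C9-N4 drops to a single bond. At the saddle point, C8, N4, C9 and O6 form a ring of four atoms. New in the product, `C[C:9](C)([NH:4][CH3:8])[O:6]N`, is a carbon C9 with four single bonds, to its two methyl groups, to N4 and to O6; N4 now bears the methyl carbon C8 and one hydrogen, and O6 links C9 to the amino group.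

Geometries from B3LYP-D3(BJ)/def2-SVP; on them electronic energies in the gas phase, barriers from the separated molecules. The barrier of this step: 70.5 kcal/mol at B3LYP/def2-SVP; 64.7 kcal/mol at B3LYP-D3(BJ)/def2-SVP; the move, -5.8 kcal/mol. The class's own record, 70 steps computed alike: a median move of -5.7 kcal/mol, eight of ten from -7.2 kcal/mol to -4.4 kcal/mol: this step lies inside that span. In eight of ten or more of these steps the class's median, added to the barrier at B3LYP/def2-SVP, gave the barrier at B3LYP-D3(BJ)/def2-SVP to within 1.5 kcal/mol: on a next step of the class computed alike allow for that much. This step's own barriers, 70.5 kcal/mol at B3LYP/def2-SVP and 64.7 kcal/mol at B3LYP-D3(BJ)/def2-SVP, differ by 5.8 kcal/mol; with the median added the sum reads 64.8 kcal/mol and misses by 0.1 kcal/mol: within the allowance. This step is itself among the 70 steps counted.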